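Notes to self on the bromodiene plus imide cycloaddition. What the forecaster could see: the two drawn reactants, the drawn product, the list of bonds that change, the method and medium, and the questions asked. What stayed hidden from it: every energy, every distance, every bond order of the calculation.

The structures first. The labelled reaction is `Br/[CH:6]=[CH:5]/[CH:4]=[CH2:3].CN1C(=O)[CH:2]=[CH:7]C1=O>>CN1C(=O)[C@H:2]2[CH2:3][CH:4]=[CH:5][C@H:6](Br)[C@H:7]2C1=O`. To fix names, partner A is `[CH2:3]=[CH:4]/[CH:5]=[CH:6]/Br`, which bears C3, C4, C5 and C6, and partner B is `CN1C(=O)[CH:2]=[CH:7]C1=O`, which bears C2 and C7. C6 carries the bromine and C3 is the methylene end. C2 and C7 are the two ring carbons of the five-membered imide that lie between the carbonyl groups. Two bonds form, C3-C2 and C6-C7, and the product has a new six-membered ring next to the imide ring. C4-C5 rises to a double bond. C3-C4, C5-C6 and C2-C7 each drop to a single bond. The reacting atoms form a ring of six atoms at the saddle point, and the approach treated here is exo.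

Now the reasoning from structure alone. The forecaster reasoned that the bromine takes up room right at C6, so that C7 would stay further from C6 at the saddle point. It reasoned also that the bromine pulls density away from C6 and trims the orbital weight there, so that the methylene end C3 should bond more tightly to C2. On the barrier, the forecaster judged that a plain diene with a doubly carbonyl-flanked alkene should give a middling climb, and it expected the bromine and the exo approach each to add something. The forecaster thought that the new bonds would still be long and the diene carbons only partly pyramidalised, so that the saddle point should come early.

On to the geometry of the optimised saddle point, starting at the methylene end, where the structure has a C3-C2 distance of 2.20 Å at the transition state. The forecast of 2.15 Å for C3-C2 is 0.05 Å shorter than the calculated value and counts as a hit. At the bromine-bearing end it shows a C6-C7 distance of 2.36 Å. For this second contact, the forecast of 2.35 Å for C6-C7 is 0.01 Å shorter than the calculated value and counts as a hit. For reference, the finished ring has a C3-C2 distance of 1.54 Å at the product end of the path and a C6-C7 distance of 1.53 Å.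

How far have the bonds come? A definition is needed here: by bond order is meant the Wiberg bond order in the IAO basis, by charge the IAO charge, at B3LYP-D3(BJ)/def2-SVP. On that footing C3-C2 has made 37% of its change in bond order at the transition state, and C6-C7 has made 29% of its change in bond order. Pooling the pair, on average the two forming bonds stand at 33% of their change in bond order. Regarding the position of the saddle point on the path, the blind forecast that the transition state would be early holds: the saddle point is early.

Energies come next, and the convention is this: what follows is electronic energy at M06-2X/def2-TZVP on geometries from B3LYP-D3(BJ)/def2-SVP in the gas phase wherever nothing else is named, with each barrier counted from the separated molecules. At the geometry level, the climb splits into parts: the 17.8 kcal/mol of electronic energy to distort partner A, the 8.5 kcal/mol of electronic energy to distort partner B and the electronic interaction energy of -17.0 kcal/mol between them add up to the barrier of 9.3 kcal/mol in electronic energy above the separated molecules at B3LYP-D3(BJ)/def2-SVP in the gas phase. The product side comes out with a reaction energy of -49.6 kcal/mol in electronic energy between the separate, relaxed molecules of the two sides at M06-2X/def2-TZVP//B3LYP-D3(BJ)/def2-SVP in the gas phase. With the refined single points the calculation finds a 15.6 kcal/mol barrier in electronic energy above the separated molecules at M06-2X/def2-TZVP//B3LYP-D3(BJ)/def2-SVP in the gas phase. The blind forecast of 15.0 kcal/mol for the barrier in electronic energy above the separated molecules at M06-2X/def2-TZVP//B3LYP-D3(BJ)/def2-SVP in the gas phase lies 0.6 kcal/mol under the calculated value and counts as a hit.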